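`COC(=O)C[N+:2](=[CH2:3])[O-:8].FC(F)(F)C[C:6]#[CH:7]`

As somebody who makes rings for a living, I start with the ring of five atoms in which the bonds change: N2, C3 and O8 on one partner, C6 and C7 on the other. The reaction as drawn is `COC(=O)C[N+:2](=[CH2:3])[O-:8].FC(F)(F)C[C:6]#[CH:7]>>COC(=O)C[N:2]1[CH2:3][CH:7]=[C:6](CC(F)(F)F)[O:8]1`. As drawn, from left to right, this step is a 1,3-dipolar cycloaddition of a nitrone to an alkyne.

Take the two partners one at a time. The nitrone is `COC(=O)C[N+:2](=[CH2:3])[O-:8]`. C3 is a methylene end, doubly bonded to N2. N2 carries the formal plus charge, and O8, attached to N2, carries the formal minus charge. N2 also holds a methylene carbon that leads on to the methyl ester group. The alkyne is `FC(F)(F)C[C:6]#[CH:7]`. C7 is the terminal carbon and bears the hydrogen, C6 is the inner carbon of the triple bond, and a methylene links C6 to the trifluoromethyl group.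

The product is `COC(=O)C[N:2]1[CH2:3][CH:7]=[C:6](CC(F)(F)F)[O:8]1`, with a five-membered ring and no formal charges left. Reading across the arrow, two bonds form: C3-C7 and O8-C6. C3-N2 drops to a single bond. The triple bond C7-C6 ends up as a double bond in the ring. So C6, with its side chain, ends up on oxygen, and C7, with its hydrogen, ends up on C3.

The drawing gives me the atoms that join. Energies and distances come from the calculation, and one note goes with them: what follows is electronic energy at B3LYP-D3(BJ)/def2-SVP in the gas phase, with each barrier counted from the complex of the two partners, wherever nothing else is named. The bond orders are of Wiberg's kind, in the IAO basis.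

Look at C3-C7 and O8-C6. Once 1% of the stretch of the path in which the bonds change lies behind, the electronic energy at B3LYP-D3(BJ)/def2-SVP in the gas phase has come to 5.2 kcal/mol above the complex of the two partners; C3-C7 measures 2.69 Å (bond order 0.06), O8-C6 measures 2.51 Å (0.06).

How high is the barrier on the way to C3-C7 and O8-C6? The calculation gives a 12.2 kcal/mol barrier at B3LYP-D3(BJ)/def2-SVP in the gas phase, in electronic energy, above the complex of the two partners. Beside it stands a 15.2 kcal/mol barrier at ωB97M-V/def2-TZVP//B3LYP-D3(BJ)/def2-SVP in the gas phase, in electronic energy, above the complex of the two partners.

Where does the transition state for closing C3-C7 and O8-C6 lie? The transition state comes at 39% of the stretch of the path in which the bonds change. And how far have the bond changes come there? Judged by how far the bond changes have come at the transition state, 30% on average (under 40% early, over 60% late), the transition state is early; the per cent of the stretch says where it lies on the way, which is another measure. The path runs in one stage.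

Now back to C3-C7 and O8-C6, the pair that closes the ring. Once 76% of the stretch of the path in which the bonds change lies behind, the electronic energy at B3LYP-D3(BJ)/def2-SVP in the gas phase has come to 11.2 kcal/mol below the complex of the two partners; C3-C7 measures 1.71 Å (bond order 0.87), O8-C6 measures 1.79 Å (0.72). The point at 76% of that stretch is not the path's end: its energy stands 35.2 kcal/mol above the minimum at the product end of the path. The step carries a reaction energy of -46.4 kcal/mol at B3LYP-D3(BJ)/def2-SVP in the gas phase, in electronic energy, between the minima at the two ends of the path.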